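What can be known before any calculation? Only what the drawing shows, and that is the place to begin. The 4-fluorophenyl member is `Fc1ccc([N:2]=[N+:1]=[N-:8])cc1.COC[C:4]#[CH:7]>>COC[c:4]1[n:2](-c2ccc(F)cc2)[n:1][n:8][cH:7]1`, and the 3-fluorophenyl member is `Fc1cccc([N:2]=[N+:1]=[N-:8])c1.COC[C:4]#[CH:7]>>COC[c:4]1[n:2](-c2cccc(F)c2)[n:1][n:8][cH:7]1`. In each azide, N2 carries the aryl ring, N1 stands in the middle of the three nitrogens, and N8 is the terminal one. In the alkyne, C4 carries the methoxymethyl group and C7 carries a hydrogen. N2-C4 forms and N8-C7 forms. The product is a triazole, a ring of five atoms, with the aryl ring and the methoxymethyl group on neighbouring atoms.

What exactly has been changed? One thing: the place of the fluorine on the aryl ring, para to N2 in one member and meta to it in the other. N2 is an atom that gains a bond. The aryl ring stands next to that atom, and the fluorine sits further off, on the ring. The alkyne is the same in both members.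

What should such a change do to the barrier? The forecaster reasoned that a para fluorine would give some electron density back into the ring and partly offset its inductive withdrawal. It reasoned that a meta fluorine would act by inductive withdrawal alone. The forecaster argued that the 3-fluorophenyl azide would therefore be the better partner for the alkyne, which would be donating into the azide. The forecaster thought the fluorine would be too remote for a real gap. The forecaster concluded that the two barriers would be about the same. It expected the 3-fluorophenyl member to sit marginally below.

Energies are given in electronic energy at ωB97M-V/def2-TZVP//B3LYP-D3(BJ)/def2-SVP in the gas phase and a barrier is counted from the separated molecules, unless something else is named. Concerning the two barriers side by side, the blind forecast that the two barriers would come out about the same does not hold: the barrier in electronic energy above the separated molecules at ωB97M-V/def2-TZVP//B3LYP-D3(BJ)/def2-SVP in the gas phase for the 3-fluorophenyl member, 18.8 kcal/mol, is higher than that for the 4-fluorophenyl member, 17.4 kcal/mol. The blind forecast of 0.4 kcal/mol for the gap between the two barriers in electronic energy above the separated molecules at ωB97M-V/def2-TZVP//B3LYP-D3(BJ)/def2-SVP in the gas phase came out 1.0 kcal/mol too small. From one member to the other, the barrier in electronic energy above the separated molecules at ωB97M-V/def2-TZVP//B3LYP-D3(BJ)/def2-SVP in the gas phase of the 3-fluorophenyl member lies 1.4 kcal/mol above that of the 4-fluorophenyl member.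

What has to be known next is what each transition state looks like. The place to begin is N2-C4, on the atom that carries the ring, and then N8-C7. For this, by bond order is meant the Wiberg bond order in the IAO basis, by charge the IAO charge, at B3LYP-D3(BJ)/def2-SVP. The transition state is early in both members. How far has N2-C4 come in each member, how far N8-C7, and what charge stands on N2, N8, C4 and C7? The two members are about the same in the share of its change in bond order that N2-C4 has made, the share of its change in bond order that N8-C7 has made, the charge on N2, the charge on N8, the charge on C4 and the charge on C7, all at the transition state.

Where does each member's step end, then? The reaction energy in electronic energy between the separate, relaxed molecules of the two sides at ωB97M-V/def2-TZVP//B3LYP-D3(BJ)/def2-SVP in the gas phase for the 4-fluorophenyl member, -74.1 kcal/mol, and that for the 3-fluorophenyl member, -73.2 kcal/mol, are about the same.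

One question remains: how far does the difference between the barriers hang on the method? The barrier in electronic energy above the separated molecules at B3LYP-D3(BJ)/def2-SVP in the gas phase for the 4-fluorophenyl member, 10.1 kcal/mol, is lower than that for the 3-fluorophenyl member, 12.7 kcal/mol.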